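Before any number is quoted, it has to be clear what happens to which atoms. In `[BH3-:9][NH3+:7].N#CC/[N:3]=[CH:1]/c1ccccc1>>[BH2:9][NH2:7].N#CC[NH:3][CH2:1]c1ccccc1` two hydrogens change their place. H7-N3 forms and H9-C1 forms, while H7-N7 breaks and B9-H9 breaks. As drawn, C1-N3 drops to a single bond. The hydrogen H7 comes from the nitrogen N7 of `[BH3-:9][NH3+:7]`, and H9 comes from the boron B9 of the same molecule. The imine `N#CC/[N:3]=[CH:1]/c1ccccc1` takes H7 at N3 and H9 at C1 and leaves as the amine `N#CCNCc1ccccc1`, beside `BN`.

How high is the saddle point of this step? The question is incomplete as long as nobody says from where the height is counted, in which kind of energy, and with which method. A convention has to come ahead of any value: barriers are counted from the separated molecules; unless something else is named they are given in electronic energy, in the gas phase, at ωB97M-V/def2-TZVP//B3LYP-D3(BJ)/def2-SVP. With that fixed, the calculation finds a barrier in electronic energy above the separated molecules at ωB97M-V/def2-TZVP//B3LYP-D3(BJ)/def2-SVP in the gas phase that comes to 11.4 kcal/mol.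

Is that the only value this saddle point can carry? The geometries can be kept as they are while the method for the energy is exchanged. What does each method give for the same structures? Set side by side, on the geometries optimised at B3LYP-D3(BJ)/def2-SVP, the saddle point's and those of the minima on both sides, the barrier in electronic energy above the separated molecules in the gas phase comes to 4.4 kcal/mol at B3LYP-D3(BJ)/def2-SVP, 15.2 kcal/mol at B3LYP/6-31G(d), 7.0 kcal/mol at B3LYP-D3(BJ)/6-31G(d) and 11.4 kcal/mol at ωB97M-V/def2-TZVP.

How does each of the two other variants stand against the method that produced the geometries? For the variant with the same functional and its correction kept, going from B3LYP-D3(BJ)/def2-SVP to B3LYP-D3(BJ)/6-31G(d)//B3LYP-D3(BJ)/def2-SVP, in electronic energy in the gas phase, raises the barrier, counted from the separated molecules, by 2.5 kcal/mol. For the remaining variant, going from B3LYP-D3(BJ)/def2-SVP to B3LYP/6-31G(d)//B3LYP-D3(BJ)/def2-SVP, in electronic energy in the gas phase, raises the barrier, counted from the separated molecules, by 10.7 kcal/mol.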